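`C[C:4](C)=[O+:3][O-:9].Brc1ccc(C[OH:6])cc1`

Two methyl groups sit on C4, and a para-bromophenyl ring sits on the methylene next to O6, in the step as drawn: `C[C:4](C)=[O+:3][O-:9].Brc1ccc(C[OH:6])cc1>>C[C:4](C)([O:3][OH:9])[O:6]Cc1ccc(Br)cc1`. The step drawn here, read from left to right, is an addition of the O-H bond of a single water or alcohol molecule across a carbonyl oxide, computed in the gas phase. The left side holds two molecules. One is `C[C:4](C)=[O+:3][O-:9]`, the oxide of acetone. In it, C4 carries a double bond to O3, O3 bears a formal positive charge, and O9, the end oxygen, bears a formal negative charge. The other is `[OH:6]Cc1ccc(Br)cc1`, para-bromobenzyl alcohol, with H6 on O6. The right side holds one molecule, `C[C:4](C)([O:3][OH:9])[O:6]Cc1ccc(Br)cc1`, and it carries no formal charges. Two new bonds stand on this side. C4-O6 forms and joins the alcohol oxygen to the carbon of the oxide. O9-H6 forms and turns the end oxygen into part of a hydroperoxide group. One bond is gone: O6-H6 breaks, so O6 carries the bromobenzyl group and C4 and has lost its hydrogen. C4-O3 drops to a single bond. C4 now bears two oxygen atoms: O3, the inner oxygen of the hydroperoxide group, and O6, an ether oxygen.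
The class is one in which two molecules become one; for both reaction energies the reactant side's energy is taken off the product side's: a difference between the separate, relaxed molecules of the two sides; energies, geometries and harmonic frequencies alike come from B3LYP-D3(BJ)/def2-SVP, gas phase. The correction of this step is +2.9 kcal/mol: its reaction energy is -44.1 kcal/mol in electronic energy and -41.2 kcal/mol with zero-point energy. The correction is a change in zero-point energy, the energy that every vibration keeps even at absolute zero: one molecule made from two has more vibrations than the two had together. Over 22,029 computed steps of every class in which two molecules become one (up to 28 non-hydrogen atoms), the median of the corrections is +4.5 kcal/mol and four in five fall between +3.4 kcal/mol and +5.6 kcal/mol; without a class to go by, the estimate is the electronic reaction energy plus 4.5 kcal/mol, give or take 1.1 kcal/mol. That margin comes from the classes counted, most of them cycloadditions, and holds less often outside them. Set apart as this class, 95 counted steps show a median correction of +3.7 kcal/mol, with +2.9 kcal/mol to +4.9 kcal/mol for four in five; the step told here stands at the lower end of that range. For a further step of the class: add 3.7 kcal/mol to its electronic reaction energy to obtain the one with zero-point energy; margin 1.2 kcal/mol (how far that range reaches from its median); such a margin covers the correction alone and says nothing of how accurate either reaction energy is. For this step the count of molecules alone leads to -39.6 kcal/mol, the calculation to -41.2 kcal/mol: a gap of 1.6 kcal/mol, outside the count's margin of 1.1 kcal/mol. Worked with the class's median, -44.1 kcal/mol plus 3.7 kcal/mol comes to -40.4 kcal/mol, 0.8 kcal/mol from the computed -41.2 kcal/mol, inside the class's margin of 1.2 kcal/mol; of the two the class's rule lands nearer.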